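The two partners are carbon monoxide, `[C-:2]#[O+:5]`, and an imine, `[H]/N=[C:7](\CN)[CH2:4]C`. In the imine, C7 is the carbon of the carbon-nitrogen double bond. It bears two carbon groups: an aminomethyl group on one side and an ethyl group on the other, and C4 is the methylene carbon of that ethyl group. Carbon monoxide brings C2, drawn with a formal negative charge, and O5, drawn with a formal positive charge.

The product is `[H]/N=[C:7](\CN)[C:2](=[O:5])[CH2:4]C`. Here C2 stands between C7 and C4 as the carbon of a ketone, with O5 on it. Reading the two sides against each other, C2-C7 forms, C4-C2 forms, and C4-C7 breaks. The carbon of carbon monoxide is thus inserted into the link that joined the imine carbon to its ethyl group. The three atoms C2, C4 and C7 are the ones that trade bonds, and at the transition state the reacting atoms form a ring of three atoms.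

Three things are open. Do the two new bonds to C2 change side by side, or one after the other? Where on the path does the transition state lie? And how high is the climb?

Some conventions are needed to follow the path. For the bonds, bond orders are Wiberg bond orders in the IAO basis and charges are IAO charges. For the energies, energies are given in electronic energy at B3LYP-D3(BJ)/def2-SVP in the gas phase, unless something else is named, and a barrier is counted from the complex of the two partners.

The place to look at near the reactant end of the stretch is C2 and its two contacts, one to the imine carbon and one to the methylene carbon, along with the old link between those two carbons. In the calculation, at 24% of the stretch of the path in which the bonds change the electronic energy at B3LYP-D3(BJ)/def2-SVP in the gas phase is 45.6 kcal/mol above the complex of the two partners, with C4-C2 at 2.40 Å (bond order 0.07), C2-C7 at 1.78 Å (0.46), C4-C7 at 1.65 Å (0.88).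

What is the sequence of the two bonds that C2 makes? The computed path says that along the path C4-C2 lags behind C2-C7. And how does the bond to the imine carbon stand against the bond that has to go? Here along the path C2-C7 changes before C4-C7.

Where is the top of the path? By the calculation, the transition state lies at 57% of the stretch of the path in which the bonds change. The three atoms of the ring are worth a look at that spot, each pair in turn: at 57% of the stretch of the path in which the bonds change the electronic energy at B3LYP-D3(BJ)/def2-SVP in the gas phase is 76.5 kcal/mol above the complex of the two partners, with C4-C2 at 2.21 Å (bond order 0.33), C2-C7 at 1.46 Å (1.04), C4-C7 at 2.04 Å (0.37).

How high is that in the end? The path's own level yields a barrier of 76.5 kcal/mol in electronic energy above the complex of the two partners at B3LYP-D3(BJ)/def2-SVP in the gas phase. A second energy on the same geometry comes to a barrier of 83.3 kcal/mol in electronic energy above the complex of the two partners at ωB97M-V/def2-TZVP//B3LYP-D3(BJ)/def2-SVP in the gas phase.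

Beyond the top, the thing to watch is the methylene carbon, which sits between its old partner and its new one. What do its two contacts look like on the product side? On the computed path, at 76% of the stretch of the path in which the bonds change the electronic energy at B3LYP-D3(BJ)/def2-SVP in the gas phase is 56.6 kcal/mol above the complex of the two partners, with C4-C2 at 1.99 Å (bond order 0.59), C2-C7 at 1.43 Å (1.05), C4-C7 at 2.21 Å (0.12).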